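`C[B:7](C)[O:1][C:3](CC#N)=[CH2:8].C[CH:2]=[O:6]>>C[B:7](C)[O:6][C@@H:2](C)[CH2:8][C:3](CC#N)=[O:1]`

`C[B:7](C)[O:1][C:3](CC#N)=[CH2:8].[CH2:2]=[O:6]>>C[B:7](C)[O:6][CH2:2][CH2:8][C:3](CC#N)=[O:1]`

One class holds both reactions shown: taken from left to right as drawn, either one is an aldol addition of a boron enolate to an aldehyde over a ring of six in which boron passes from the enolate's oxygen to the aldehyde's.

One group separates the two reactions: C2 bears a methyl group in the methyl member, and a hydrogen in that position in the hydrogen member. The left-hand side of both members holds the same boron enolate: B7, with its two methyl groups, sits on O1, O1 sits on C3, and C3 carries a cyanomethyl group and a double bond to the methylene carbon C8. Beside the enolate stands the carbonyl partner, with C2 double-bonded to O6: acetaldehyde in the methyl member, formaldehyde in the hydrogen member. The right-hand side of each member is one open-chain molecule: B7 sits on O6, O6 on C2, C8 links C2 to C3, and C3 is a ketone carbon bearing O1. Two bonds are new on the right-hand side, C8-C2 and B7-O6. O1-B7 is gone. C3-O1 rises to a double bond, and C8-C3 and O6-C2 each drop to a single bond. The changed group sits directly on C2 on both sides, and C2 is an atom whose bonds change: on the left it is the carbonyl carbon, on the right the carbon joined to O6 and C8.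

Only the medium changes; the reaction energies stay electronic and at B3LYP-D3(BJ)/def2-SVP; two reaction energies within 1.0 kcal/mol of each other are too close to call; otherwise the more negative one is named as the lower; reactants and products keep their gas-phase structures, and the solvent model is applied to these in a single-point calculation; both reaction energies are defined alike: the difference between the separate, relaxed molecules of the two sides, with the left-hand side subtracted.

Taken in the gas phase, the reaction energy is -31.1 kcal/mol in the methyl member's case and -36.2 kcal/mol in the hydrogen member's: the hydrogen member is lower in reaction energy by 5.1 kcal/mol.

The methyl member has a reaction energy of -28.7 kcal/mol in a conductor-like polarizable continuum model of acetonitrile, the hydrogen member one of -34.5 kcal/mol: a difference of 5.8 kcal/mol, and the hydrogen member lies lower.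

The difference, the hydrogen member's reaction energy less the methyl member's, is itself a reaction energy: that of a formal exchange, the hydrogen member's reaction run forwards and the methyl member's run backwards.

Between the gas phase and the conductor-like model of acetonitrile the shifts in reaction energy are +2.4 kcal/mol for the methyl member, +1.7 kcal/mol for the hydrogen member; the difference was -5.1 kcal/mol and becomes -5.8 kcal/mol: a change of 0.7 kcal/mol.

For this class the count runs over 43 pairs, which draw on 38 reactions: 0.5 kcal/mol is the median size of a difference's change, 0.8 kcal/mol that of a reaction energy's shift; in eight pairs out of ten the change is 1.0 kcal/mol or less; 29 pairs can be ranked in the gas phase, and in the conductor-like model of acetonitrile the ranking is unchanged in 27, reversed in none and lost, as too close, in 2; this pair was itself counted for the class.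

On a further pair from this class, no correction is applied: the difference in the gas phase is taken over in the conductor-like model of acetonitrile, and eight times out of ten that misses by 1.0 kcal/mol or less; the ranking is kept in 27 of 29 ranked pairs; a difference changes by 0.5 kcal/mol in the median, a reaction energy on its own shifts by 0.8 kcal/mol: more, though not twice as much; the accuracy of the continuum model is not what these counts test.

Carried over unchanged, this pair's difference would be off by 0.7 kcal/mol, within the 1.0 kcal/mol allowed; and the hydrogen member keeps the lower reaction energy from the gas phase to the conductor-like model of acetonitrile.

How often such an estimate holds was counted on some computed cases of the class; for further cases it may hold less often.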